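Take this step on palladium: `[Pd:5]([Br:6])(<-[P:1](c1c(cccc1)-c1c(cccc1OC)OC)(C1CCCCC1)C1CCCCC1)[CH2:2][CH2:4]c1ccccc1C(=O)NNc1ncc(cc1)C(F)(F)F>>[PdH:5]<-1(<-[CH2:2]=[CH:4]1c1c(C(NNc2ncc(cc2)C(F)(F)F)=O)cccc1)(<-[P:1](C1CCCCC1)(c1ccccc1-c1c(OC)cccc1OC)C1CCCCC1)[Br:6]`. From the far end, a pyridine ring bears a trifluoromethyl group and joins through two bonded nitrogens to a carbonyl; that carbonyl sits on a benzene ring, at the ring position beside the one holding C4; C4 carries H4 and bonds to C2, and C2 bonds to Pd5. The step is the loss of a beta hydrogen from a palladium alkyl to the metal. Arrows mark atoms through which ligands lend electrons to the metal, and arrows from neighbouring carbons stand for one side-on hold. Behind energies and coordinates stands OrbMol v2, which is a neural network potential. The ligands of Pd5 at the start include a dimethoxybiphenylyl dicyclohexylphosphine and bromide. By the drawing, Pd5-H4 forms, and C4-H4 breaks; C4 joins Pd5 as part of the bound alkene. At the start H4 and C4 are held by Pd5 in an agostic contact that is not drawn. At the start C2 stands across Pd5 from P1, at the end the former H4 from Br6; rearranged forms were not computed.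

The forecaster saw the kind of step, the drawing and a short note on the start, and no number. It reasoned that the start already stood well along the path, with C4-H4 stretched and held opposite bromide, leaving mainly the hydride shift and a turn of the incipient alkene. It took bromide for a weak donor from the opposite site, one that left room for a strong bond from the metal to hydride, and it judged the large groups of the phosphine already in place, with the square product not much more congested. It thought the benzylic position of C4 weakened the breaking bond, while the ortho amide twisted the aryl ring and limited the conjugation the new alkene gained, and it set aside any contact from the hydrazide as equal at both ends. It therefore looked for a small barrier and an end slightly uphill, since a carbon-hydrogen and a metal-carbon sigma bond were traded for a metal hydride and a modest alkene hold on neutral palladium. It placed the saddle point late, with Pd5-H4 almost at full length and C4-H4 substantially broken.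

C4-H4 moves from 1.20 Å at the start to 1.65 Å at the saddle, and Pd5-C4 goes from 2.32 Å at the start to 2.27 Å at the saddle. Pd5-H4 is 1.56 Å in the transition structure and 1.53 Å at the end. For Pd5-H4 at the transition state the guess came to 1.60 Å, 0.04 Å too long; for C4-H4 in the transition state the forecast was 1.55 Å, 0.10 Å too short. Pd5-C2 stands at 2.11 Å in the transition structure, against 2.01 Å at the start and 2.30 Å at the end. At the transition state C2-C4 reads 1.40 Å; it is 1.48 Å at the start and 1.36 Å at the end. Pd5-P1 runs from 2.38 Å through 2.33 Å at the saddle to 2.26 Å, and Pd5-Br6 passes from 2.46 Å through 2.52 Å at the saddle point to 2.56 Å. The angle P1-Pd5-H4 is 89° in the transition state and 76° at the end.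

OrbMol v2 approximates ωB97M-V/def2-TZVPD, and a small network taught at this level on like steps corrected the electronic energies. Electronic energies include no zero-point energy, while a hydrogen moves in this step. The zero is the starting minimum, with gas-phase electronic energy, if nothing else is said. The calculation gives a 3.0 kcal/mol barrier in electronic energy. A single starting conformer underlies the barrier. On the barrier in electronic energy the forecaster said 5.0 kcal/mol, which is 2.0 kcal/mol too high. The second minimum sits 1.3 kcal/mol below the first in electronic energy. The forecast of 3.0 kcal/mol for end minus start in electronic energy lay 4.3 kcal/mol too high. Beside these stands a free energy barrier of 2.7 kcal/mol at 298 K and one atmosphere (Grimme's treatment of low modes). Thermal terms were taken from the uncorrected potential. The free energy of the step at 298 K comes to -1.4 kcal/mol. Only this step of the cycle was computed.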